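`C/[N:3]=[N+:1](\C)[N-:6]C(=O)CC#N.CO[C:7]#[CH:9]>>CO[C:7]1=[CH:9][N:6](C(=O)CC#N)[N:1](C)[N:3]1C`

`C/[N:3]=[N+:1](\C)[N-:6]C(=O)C(F)F.CO[C:7]#[CH:9]>>CO[C:7]1=[CH:9][N:6](C(=O)C(F)F)[N:1](C)[N:3]1C`

The two reactions shown share their class: either one, taken from left to right as drawn, is a 1,3-dipolar cycloaddition of an azimine to an alkyne.

Both members have the same alkyne on the left-hand side, with a methoxy group on C7 and a hydrogen on C9. Both also have an azimine chain of N3, N1 and N6, in which N3 and N1 each carry a methyl group, N1 bears a formal positive charge, and N6 bears a formal negative charge and an acyl group. The azimine and the alkyne are two separate molecules; the right-hand side of each reaction is one neutral molecule with a ring of five atoms: N6, N1, N3, C7 and C9. The right-hand side has two bonds that the left-hand side lacks: N3-C7 and N6-C9. No pair of atoms bonded on the left-hand side is parted on the right-hand side. N3-N1, double on the left-hand side, drops to a single bond; C7-C9, triple on the left-hand side, stands as a double bond on the right-hand side. The one group that is changed sits on the acyl carbonyl carbon: cyanomethyl in the cyanomethyl member, difluoromethyl in the difluoromethyl member. That carbonyl carbon is bonded to N6 on both sides, so the changed group stands one atom beyond N6, and on the right-hand side outside the ring.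

The structures of reactants and products were optimised once, at B3LYP-D3(BJ)/def2-SVP, and both levels use them; either member's reaction energy is a difference between the separate, relaxed molecules of the two sides: right-hand side less left-hand side; two reaction energies within 1.0 kcal/mol of each other are too close to call; otherwise the more negative one is named as the lower; the reaction energies compared are electronic ones, for the gas phase.

Taken at M06-2X/def2-TZVP, the reaction energy is -67.8 kcal/mol in the cyanomethyl member's case and -69.4 kcal/mol in the difluoromethyl member's; the difference comes to 1.6 kcal/mol, and the lower value belongs to the difluoromethyl member.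

At ωB97M-V/def2-TZVP, -70.8 kcal/mol is computed as the reaction energy of the cyanomethyl member, -72.8 kcal/mol as that of the difluoromethyl member: a difference of 2.0 kcal/mol, and the difluoromethyl member lies lower.

On paper, the difluoromethyl member's reaction forwards and the cyanomethyl member's backwards add up to an exchange, whose energy is the difluoromethyl member's reaction energy less the cyanomethyl member's.

The shifts from M06-2X/def2-TZVP to ωB97M-V/def2-TZVP are -3.0 kcal/mol (the cyanomethyl member) and -3.4 kcal/mol (the difluoromethyl member): the difference goes from -1.6 kcal/mol to -2.0 kcal/mol, a change of 0.4 kcal/mol.

The count for this class covers 570 pairs built from 377 reactions: the median sizes are 2.8 kcal/mol for the shift of a reaction energy and 0.3 kcal/mol for the change of a difference; in eight pairs out of ten the change stays at 0.7 kcal/mol or less; of 473 pairs with a lower member at M06-2X/def2-TZVP, that member is still the lower at ωB97M-V/def2-TZVP in 444, the other one in none, and the call is too close in 29; this pair is part of that count.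

For a pair of the class that was not counted, take the difference as it stands at M06-2X/def2-TZVP and use that value at ωB97M-V/def2-TZVP: eight pairs out of ten stay within 0.7 kcal/mol; in 444 of the 473 ranked pairs the lower member stays the same; for a single reaction energy the median shift is 2.8 kcal/mol, two times the difference's 0.3 kcal/mol or more; agreement between the two settings is counted; the accuracy of either level is a separate matter.

The rule, applied to this pair, misses by 0.4 kcal/mol, within the 0.7 kcal/mol allowed; the difluoromethyl member stays the lower member, at M06-2X/def2-TZVP and at ωB97M-V/def2-TZVP.

How often such an estimate holds was counted on some computed cases of the class; for further cases it may hold less often.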